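What can be read off the drawing comes first, and the drawing is this: `Clc1ccc([C:7]2=[C:6](Cl)[C@H:4]3CC[C@@H:1]2[C:8]3=[O:2])cc1>>[O+:2]#[C-:8].Clc1ccc([C:7]2=[CH:1]CC[CH:4]=[C:6]2Cl)cc1`. C8 carries O2 as a carbonyl group and is bonded to exactly two other carbons, C1 and C4, so the carbonyl carbon forms a one-atom bridge between them. Each of C1 and C4 carries one hydrogen and one methylene group, and the two methylene groups are bonded to each other. Next to C1 stands C7, which bears the chlorophenyl group; next to C4 stands C6, which bears a chlorine atom. C6 and C7 are joined by the double bond of the reactant. On the right-hand side, C8 and O2 have left as carbon monoxide, drawn with a triple bond, and the remaining six-membered ring holds two double bonds.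

The step drawn here, read from left to right, is a cheletropic loss of carbon monoxide from a cyclic ketone to a diene.

What has to change? C4-C8 breaks and C1-C8 breaks. C4-C6 rises to a double bond, C7-C1 rises to a double bond, and C6-C7 drops to a single bond. The drawing gives the two ends and leaves several things open. How high is the climb between them? Where along the path does its top lie? Do C4-C8 and C1-C8 change together or one after the other? And does the path pass through any stop on the way?

Any energy needs a stated footing. Barriers are counted from the minimum at the reactant end of the path; unless something else is named they are given in electronic energy, in the gas phase, at B3LYP-D3(BJ)/def2-SVP. The bonds need one as well. The charges are IAO charges and the bond orders are of Wiberg's kind, in the IAO basis.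

The atoms to watch are C8 and its two neighbours, C1 and C4, and the quantities to read are the two distances from C8. 4% into the stretch of the path in which the bonds change, the electronic energy at B3LYP-D3(BJ)/def2-SVP in the gas phase stands at 10.9 kcal/mol above the minimum at the reactant end of the path; C4-C8 is 1.68 Å long (bond order 0.82), C1-C8 is 1.59 Å long (0.88).

The next place to look is the top of the climb, with the same two distances in view. 50% into that stretch the energy stands at 35.9 kcal/mol; C4-C8 is 2.16 Å long (bond order 0.36), C1-C8 is 2.05 Å long (0.42). At 50% of that stretch the path is not yet at its end: the energy there lies 25.7 kcal/mol above the minimum at the product end of the path. The step has a reaction energy in electronic energy between the minima at the two ends of the path at B3LYP-D3(BJ)/def2-SVP in the gas phase that comes to 10.2 kcal/mol.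

How high is the climb, taken on its own? In the calculation the path has a barrier of 35.9 kcal/mol in electronic energy above the minimum at the reactant end of the path at B3LYP-D3(BJ)/def2-SVP in the gas phase. Beside it stands a barrier of 38.2 kcal/mol in electronic energy above the minimum at the reactant end of the path at ωB97M-V/def2-TZVP//B3LYP-D3(BJ)/def2-SVP in the gas phase.

Where does the transition state lie? The transition state comes at 50% of the stretch of the path in which the bonds change. And how does it stand when the bond changes are the measure? Judged by how far the bond changes have come, the transition state is central.

What remains is the pace of the two breaking bonds. C4-C8 is half changed at 42% of the stretch of the path in which the bonds change, and C1-C8 is half changed at 47% of that stretch.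

Is there a stop anywhere on the way? The path runs in one stage.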